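Start with the labels in `CCC[C:3]1=[CH:5][CH2:9][S:4](=O)(=O)[CH2:2][CH:1]=[CH:10]1>>CCC/[C:3]([CH:5]=[CH2:9])=[CH:10]/[CH:1]=[CH2:2].O=[S:4]=O` and list the bonds that have to be made and broken.

As drawn, from left to right, this step is a cheletropic loss of sulfur dioxide from a 2,7-dihydrothiepine 1,1-dioxide to a hexa-1,3,5-triene whose middle double bond is cis along the chain.

Which bonds are gone on the product side? C9-S4 and C2-S4 break, the two links that hold S4 in the ring. Which are new? C9-C5 rises to a double bond, C3-C10 rises to a double bond and C1-C2 rises to a double bond, while C5-C3 drops to a single bond and C10-C1 drops to a single bond. Does any new bond join two atoms that were apart? No: each new double bond lies on a carbon pair already joined in the reactant.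

What do you see on the left? A seven-membered ring with one sulfur atom in it. S4 bears two doubly bonded oxygen atoms, and C9 and C2 are methylene carbons. C5, C10 and C1 each carry one hydrogen, and C3 carries the propyl chain. On the right you have two separate molecules: the open-chain triene, which runs C9, C5, C3, C10, C1, C2, and sulfur dioxide, made up of S4 and its two oxygen atoms.

The geometries come from B3LYP-D3(BJ)/def2-SVP and stay the same at both levels; by reaction energy is meant the difference between the separate, relaxed molecules of the two sides; all energies are electronic energies in the gas phase.

From B3LYP-D3(BJ)/def2-SVP to B3LYP-D3(BJ)/def2-TZVP this step's reaction energy goes from 13.0 kcal/mol to 16.9 kcal/mol: a shift of +3.9 kcal/mol.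

For this class (137 counted steps), shifts run from +1.7 kcal/mol to +3.9 kcal/mol in eight cases of ten, with a median of +3.2 kcal/mol; this step is among those counted and lies at the upper end of that span.

Given a further step of the class, the estimate of the reaction energy at B3LYP-D3(BJ)/def2-TZVP is the value at B3LYP-D3(BJ)/def2-SVP plus 3.2 kcal/mol, usually to within 1.5 kcal/mol, as far as that span reaches from the median; it is the shift's spread that the margin measures: how near either level comes to the true value is another matter.

This step by the rule: 13.0 kcal/mol plus 3.2 kcal/mol comes to 16.2 kcal/mol; the calculation at B3LYP-D3(BJ)/def2-TZVP has 16.9 kcal/mol, 0.7 kcal/mol away, inside the margin.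

How often such an estimate holds was counted on some computed cases of the class; for further cases it may hold less often.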